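Notes to self: two reactions, one change. The dipole is the same in both, `[CH2-:7][N+:1]#[C:5]C`, with a formal negative charge on the methylene end C7, a formal positive charge on N1, and a methyl group on C5. The partners are the alkenes `[CH2:4]=[C:6](C)C(=O)CC` (propanoyl member) and `[CH2:4]=[C:6](C)CC#N` (cyanomethyl member). In each alkene C4 is a bare methylene end, and C6 carries a methyl group plus the group that varies. The propanoyl group is bonded to C6 through its carbonyl carbon, which puts the carbon-oxygen double bond right beside the alkene. The cyanomethyl group is bonded to C6 through a methylene, which sits between C6 and the cyano group. The two reactions as drawn are `C[C:5]#[N+:1][CH2-:7].CCC(=O)[C:6](C)=[CH2:4]>>CCC(=O)[C@@:6]1(C)[CH2:7][N:1]=[C:5](C)[CH2:4]1` and `C[C:5]#[N+:1][CH2-:7].C[C:6](CC#N)=[CH2:4]>>C[C:5]1=[N:1][CH2:7][C@@:6](C)(CC#N)[CH2:4]1`. Two bonds form, C5-C4 and C7-C6, closing a five-membered ring, N1-C5 drops from a triple to a double bond, and C4-C6 drops to a single bond. The varied group therefore sits directly on an atom that takes on a new bond.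

The forecaster reasoned that the dipole would feed its highest filled orbital into the empty orbital of the alkene. It reasoned that the methylene would insulate the cyano group and leave only a mild inductive pull. The forecaster argued that the conjugated carbonyl would strongly lower the empty orbital of the alkene. The forecaster judged that this effect would outweigh the cost of the propanoyl group's size at C6. The forecaster expected the propanoyl member to have the lower barrier, and it guessed the size of the gap as well.

Here the level is ωB97M-V/def2-TZVP//B3LYP-D3(BJ)/def2-SVP in the gas phase, energies are told in electronic energy and a barrier is measured from the separated molecules, save where something else is named. The blind forecast that the propanoyl member would have the lower barrier holds: the barrier in electronic energy above the separated molecules at ωB97M-V/def2-TZVP//B3LYP-D3(BJ)/def2-SVP in the gas phase for the cyanomethyl member, 6.4 kcal/mol, is higher than that for the propanoyl member, 1.1 kcal/mol. The gap itself: the blind forecast of 3.5 kcal/mol for the gap by which the propanoyl member would lie below the other, both barriers taken in electronic energy above the separated molecules at ωB97M-V/def2-TZVP//B3LYP-D3(BJ)/def2-SVP in the gas phase, came out 1.8 kcal/mol too small, which counts as a hit. Barrier against barrier, the barrier in electronic energy above the separated molecules at ωB97M-V/def2-TZVP//B3LYP-D3(BJ)/def2-SVP in the gas phase of the propanoyl member lies 5.3 kcal/mol below that of the cyanomethyl member.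

Now each transition state. Bond orders are Wiberg bond orders in the IAO basis, at B3LYP-D3(BJ)/def2-SVP. The transition state is early in both members. The varied group stands on C6. The next bond to ask about is C7-C6. The share of its change in bond order that C7-C6 has made at the transition state of the propanoyl member, 14%, is smaller than that at the transition state of the cyanomethyl member, 22%. The other new bond is C5-C4, and then comes the mean of the pair. The two members are about the same in the mean share of their change in bond order that the two forming bonds have made and the share of its change in bond order that C5-C4 has made, all at the transition state. Within the cyanomethyl member, C5-C4 and C7-C6 are about equally far along at the transition state of the cyanomethyl member. On how evenly the two bonds change, the synchronicity at the transition state of the cyanomethyl member, 0.94, is larger than that at the transition state of the propanoyl member, 0.74.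

Both reactions end in the ring, and the reaction energy in electronic energy between the separate, relaxed molecules of the two sides at ωB97M-V/def2-TZVP//B3LYP-D3(BJ)/def2-SVP in the gas phase for the cyanomethyl member, -78.8 kcal/mol, is lower than that for the propanoyl member, -76.4 kcal/mol. One more pair of barriers goes at the end of these notes: the barrier in electronic energy above the separated molecules at B3LYP-D3(BJ)/def2-SVP in the gas phase for the cyanomethyl member, 3.2 kcal/mol, is higher than that for the propanoyl member, -2.6 kcal/mol.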